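Which bonds have to be made and which lost to get from one side to the other of `Fc1ccc([C:6]#[N+:4][CH2-:2])cc1.FC(F)(F)[C:3]#[CH:1]>>Fc1ccc([C:6]2=[N:4][CH2:2][CH:1]=[C:3]2C(F)(F)F)cc1`?

Two bonds have to be made, C6-C3 and C2-C1. As drawn, from left to right, this step is a 1,3-dipolar cycloaddition of a nitrile ylide to an alkyne. As for bonds lost, each pair of atoms bonded on the left is still bonded on the right, and what the step takes away is bond multiplicity. Let us go through the two sides slowly.

Start with the left side. The nitrile ylide `[CH2-:2][N+:4]#[C:6]c1ccc(F)cc1` has a reacting chain of three atoms: C6, N4 and C2. C6 bears a fluorophenyl ring, its fluorine para to C6, and a triple bond to N4. N4 carries the formal positive charge. C2, a methylene end with two hydrogens, carries the formal negative charge. The alkyne `[CH:1]#[C:3]C(F)(F)F` has the triple bond C3-C1, with the trifluoromethyl group on C3 and one hydrogen on C1.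

Now the right side. The product `Fc1ccc([C:6]2=[N:4][CH2:2][CH:1]=[C:3]2C(F)(F)F)cc1` is a single neutral molecule with a five-membered ring made of C6, N4, C2, C1 and C3. The ring holds a double bond between C6 and N4, and C3-C1, triple in the alkyne, is a double bond here. The new bond C6-C3 joins the carbon with the fluorophenyl ring to the carbon with the trifluoromethyl group, and these two groups stand on neighbouring ring atoms. The new bond C2-C1 joins the methylene end to the hydrogen-bearing alkyne carbon.

One set of geometries, optimised at B3LYP-D3(BJ)/def2-SVP, serves both levels; reaction energies are differences between the separate, relaxed molecules of the two sides; the energies are electronic, in the gas phase. For this step the calculation gives a reaction energy of -98.9 kcal/mol at B3LYP-D3(BJ)/def2-SVP and of -91.9 kcal/mol at B3LYP-D3(BJ)/def2-TZVP; the shift is +7.0 kcal/mol. Over 296 counted steps of this class, the same change of level shifts the reaction energy by +5.6 kcal/mol in the median, by +5.1 kcal/mol to +6.4 kcal/mol in eight of ten; this step, one of those counted, lies over that span. For a further step in this class, the class's rule gives its reaction energy at B3LYP-D3(BJ)/def2-TZVP as the one at B3LYP-D3(BJ)/def2-SVP plus 5.6 kcal/mol, give or take 0.8 kcal/mol, as far as that span reaches from the median; it is the shift's spread that the margin measures: how near either level comes to the true value is another matter. Applied to this step, the rule turns -98.9 kcal/mol into -93.3 kcal/mol (plus 5.6 kcal/mol), against -91.9 kcal/mol at B3LYP-D3(BJ)/def2-TZVP, 1.4 kcal/mol away, outside the margin. With the geometries unchanged, a better level, ωB97M-V/def2-TZVP, gives this step a reaction energy of -101.3 kcal/mol.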